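A: What happens in `C[C:8]#[N+:1][C-:5](C)[CH:4]=[C:2](C)[CH3:9]>>C/[CH:8]=[N:1]/[C:5](C)=[CH:4]\[C:2](C)=[CH2:9]`, and how high is the climb?

B: What does it take for H9 to cross from C9 to C8 while the chain between them rebonds? Begin with the reactant. C8 carries a methyl group and is triple-bonded to N1, which bears the formal positive charge. N1 is joined to C5, which bears the formal negative charge. C5 also carries a methyl group and C4. C4 is double-bonded to C2, and C2 carries two methyl groups, one of them C9, the carbon holding H9.

As drawn, from left to right, this step is a [1,6] shift of hydrogen from a methyl group, cis to the dipole on the far carbon of the vinyl group, to the nitrile carbon of a C-vinyl nitrile ylide, giving a 2-azatriene.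

One bond forms, H9-C8, and one breaks, H9-C9. Along the chain, C9-C2 rises to a double bond, C4-C5 rises to a double bond, C2-C4 drops to a single bond, and N1-C8 drops to a double bond. The product has no formal charges.

So what is open? Where does the hydrogen stand at the saddle point? Has one of its two bonds come further than the other? Does the chain keep pace?

Take the geometry. The optimised structure has lengths of 1.42 Å for H9-C8 and 1.31 Å for H9-C9 at the transition state. For scale, the path begins with H9-C9 at 1.11 Å at the reactant end of the path and ends with H9-C8 at 1.11 Å at the product end of the path. The motion across the saddle point is a single imaginary frequency of 1131i cm-1.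

Now the progress of each bond. Here bond orders are Wiberg bond orders in the IAO basis and charges are IAO charges, at B3LYP-D3(BJ)/def2-SVP. The hydrogen's two bonds stand at a bond order of 0.40 for H9-C8 at the transition state and a bond order of 0.53 for H9-C9. H9-C8 has covered 43% of the way to its product bond order, and H9-C9 has covered 44% of the way to its product bond order. H9-C9 and H9-C8 are about equally far along at the transition state, with a synchronicity of 0.99 at the transition state. The saddle point is central.

And the chain? The same structure has a bond order of 1.25 for C9-C2 at the transition state, a bond order of 1.28 for C4-C5 and a bond order of 1.52 for C2-C4. What of N1-C5, drawn single on both sides? The calculation has a bond order of 1.40 for N1-C5. Along the path the bonds change in one stage.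

Does H9 take on charge as it crosses? Its computed values are 0.13 e on H9 at the reactant end of the path and 0.13 e on H9 at the transition state.

That leaves your question about the climb. For the energies, the level is PBE0-D3(BJ)/def2-SVP//B3LYP-D3(BJ)/def2-SVP in the gas phase, the energies are given in electronic energy and a barrier is counted from the reactant at its lowest located minimum, unless something else is named. The climb comes out as a barrier of 9.3 kcal/mol above the reactant at its lowest located minimum, in electronic energy at PBE0-D3(BJ)/def2-SVP//B3LYP-D3(BJ)/def2-SVP in the gas phase.

Where does the step end? It closes with a reaction energy of -23.1 kcal/mol between the reactant and the product, each at its lowest located minimum, in electronic energy at PBE0-D3(BJ)/def2-SVP//B3LYP-D3(BJ)/def2-SVP in the gas phase.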